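Notes to self, starting with what sits on the reacting atoms in the drawing: `O=[c:1]1[o:7][c:5](-c2ccc(-c3ccc(Cl)cc3)s2)[n:3][s:8]1>>O=[C:1]=[O:7].Clc1ccc(-c2ccc([C:5]#[N+:3][S-:8])s2)cc1`. As drawn, from left to right, this step is a loss of carbon dioxide from a 1,3,4-oxathiazol-2-one to a nitrile sulfide.

C5 carries the one carbon substituent on the heterocycle, a thiophene ring linked through one of the two carbons next to its sulfur. The other carbon next to that sulfur bears a phenyl ring, with a chlorine para to the link. C1 carries an exocyclic carbonyl oxygen, which has no label. O7, N3 and S8 bear no substituent.

The heterocycle is a five-membered ring with three heteroatoms. Going round it: C1, O7, C5, N3, S8, and back to C1. So C1 stands between O7 and S8, and C5 stands between O7 and N3.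

Two bonds break: C5-O7 and S8-C1. These two cuts open the ring into two fragments. One holds C1, O7 and the carbonyl oxygen. The other holds C5, N3 and S8, with the thiophene still on C5. The nitrogen-sulfur bond stays in place on both sides of the drawing, and no bond forms between atoms that were apart.

C1-O7 rises to a double bond, so C1 now bears two doubly bonded oxygens, and this fragment is carbon dioxide. C5-N3 rises to a triple bond. N3 now has a formal plus charge, and S8 is a terminal atom with a formal minus charge. The thiophene and the chlorophenyl ring are drawn unchanged on both sides.

Geometries from B3LYP-D3(BJ)/def2-SVP; on them electronic energies in the gas phase, barriers from the reactant at its lowest located minimum. This step's barrier is 40.9 kcal/mol at M06-2X/def2-TZVP and 42.2 kcal/mol at ωB97M-V/def2-TZVP: it moves by +1.3 kcal/mol. Of its class 170 steps are computed alike: for them that move has a median of +1.1 kcal/mol, and eight of ten lie between +0.7 kcal/mol and +1.2 kcal/mol: this step lies over the upper end of that span. A next step of this class computed alike: its barrier at M06-2X/def2-TZVP plus the class's median, give or take 0.4 kcal/mol, is what to expect at ωB97M-V/def2-TZVP: it held in eight of ten or more of these steps. For this step the sum is 42.0 kcal/mol and the barrier at ωB97M-V/def2-TZVP 42.2 kcal/mol: 0.2 kcal/mol apart, within the allowance; the allowance is the longer of the span's two sides, so a step beyond the span's nearer end can still lie within the allowance; taken as it is, the barrier at M06-2X/def2-TZVP misses that at ωB97M-V/def2-TZVP by 1.3 kcal/mol; this step is one of the 170 steps counted.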